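Bonds in play, by label, in `COC(=O)[N-:1][N+:2](C)=[CH2:7].CO[CH:4]=[CH2:8]>>COC(=O)[N:1]1[N:2](C)[CH2:7][C@H:4](OC)[CH2:8]1`: C7-C4, N1-C8, C7-N2 and C4-C8. As drawn, from left to right, this step is a 1,3-dipolar cycloaddition of an azomethine imine to an alkene. C7-C4 and N1-C8 are the new bonds. C7-N2 drops to a single bond, and C4-C8 drops to a single bond. So two bonds form and no bond breaks outright.

Left-hand molecule: N1 carries a formal negative charge and the methoxycarbonyl group. Its neighbour N2 carries the formal positive charge and a methyl group, and is double-bonded to C7, a methylene end with two hydrogens. The two formal charges sit on adjacent nitrogens, and the molecule is neutral overall.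

Right-hand molecule: this is methyl vinyl ether. C4 carries a methoxy group and one hydrogen, and is double-bonded to C8, a methylene end with two hydrogens.

Watch the pairing as drawn: the carbon end of the left-hand molecule, C7, joins the methoxy-bearing C4, and N1 joins the methylene end C8.

New in the product is a five-membered ring made of N1, N2, C7, C4 and C8, and both formal charges are gone. N1 now bears the methoxycarbonyl group, N2 and C8, while N2 bears its methyl group, N1 and C7. C7 and C8 are both ring methylenes, and C4 bears hydrogen, the methoxy group, C7 and C8, which makes it a stereocentre, drawn as one configuration.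

Geometries from B3LYP-D3(BJ)/def2-SVP; on them electronic energies in the gas phase, barriers from the separated molecules. +4.9 kcal/mol: by so much this step's barrier moves from B3LYP-D3(BJ)/def2-SVP, 7.0 kcal/mol, to B3LYP-D3(BJ)/def2-TZVP, 11.9 kcal/mol. That move has a median of +4.2 kcal/mol in its class (95 steps computed alike) and runs from +3.5 kcal/mol to +5.0 kcal/mol in eight of ten: this step lies inside that span. In eight of ten or more of these steps the class's median, added to the barrier at B3LYP-D3(BJ)/def2-SVP, gave the barrier at B3LYP-D3(BJ)/def2-TZVP to within 0.8 kcal/mol: on a next step of the class computed alike allow for that much. For this step the sum is 11.2 kcal/mol and the barrier at B3LYP-D3(BJ)/def2-TZVP 11.9 kcal/mol: 0.7 kcal/mol apart, within the allowance; taken as it is, the barrier at B3LYP-D3(BJ)/def2-SVP misses that at B3LYP-D3(BJ)/def2-TZVP by 4.9 kcal/mol; this step is itself among the 95 steps counted.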